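A: Start with the groups on the reacting atoms in `c1ccc(c(OC)c1OC)/[CH:7]=[CH:9]/C(c1oc(cc1)C)=O.C1[CH:4]=[CH:5][CH:6]=[CH:2]1.C(F)(F)(F)c1cc(C(F)(F)F)cc(NC(NC2CCCCC2)=S)c1>>c1c(OC)c(c(cc1)[C@H:7]1[C@H:9](C(c2oc(cc2)C)=O)[C@H:2]2C[C@@H:4]1[CH:5]=[CH:6]2)OC.c1c(cc(cc1C(F)(F)F)C(F)(F)F)NC(=S)NC1CCCCC1`. In the substrate, C7 carries a dimethoxyphenyl ring. C9 carries a ketone carbonyl, and the far side of that carbonyl bears a methyl-substituted furan ring. C4 and C2 are the diene termini of the cyclopentadiene. The aryl cyclohexyl thiourea appears unchanged on both sides.

B: What does the drawing ask of the bonds?

A: C7-C4 and C9-C2 form. C7-C9 becomes a single bond. C4-C5 and C6-C2 each drop to a single bond, and C5-C6 rises to a double bond. The reaction is a Diels-Alder reaction of an unsaturated carbonyl compound with a thiourea beside it.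

B: What would one expect from these structures?

A: The forecaster saw the drawings, the changing bonds, the method and what was asked, and no number. The forecaster reasoned that the carbonyl group would polarise the enone and put the larger orbital coefficient on C7. It reasoned that this would favour early bond formation at C7, with C4 as the partner. The forecaster argued that the thiourea should strengthen this polarisation. The forecaster expected the dimethoxyphenyl ring to work against it by donating electron density into the alkene. The forecaster concluded that the asynchrony should be moderate, with C7-C4 the shorter forming bond.

B: And the barrier?

A: The forecaster reasoned that a simple enone would have a fairly low barrier with the cyclopentadiene. It thought the aryl group on C7 would raise that barrier by costing conjugation. The forecaster expected the thiourea to lower it, and expected the final figure to come from balancing these effects.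

B: So what does the transition state look like?

A: The optimised structure has a C7-C4 length of 2.05 Å and C9-C2 at 2.39 Å in the transition state. The guess of 2.10 Å for C7-C4 lay 0.05 Å too long. The forecast of 2.50 Å for C9-C2 ended up 0.11 Å too long.

B: What else describes that structure?

A: Bond orders are of Wiberg's kind, by GFN2-xTB. The new bonds show C7-C4 with a bond order of 0.40 at the transition state and C9-C2 with a bond order of 0.22. The alkene bond of the substrate shows C7-C9 with a bond order of 1.38. Within the cyclopentadiene ring, the computation returns C4-C5 with a bond order of 1.41, C5-C6 with a bond order of 1.40 and C6-C2 with a bond order of 1.51.

B: And in the product?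

A: The computed structure has C7-C4 at 1.57 Å at the path's end and C9-C2 at 1.57 Å at the end of the path.

B: How high is the barrier?

A: Energies are gas-phase electronic energy, counted from the minimum at the start of the path; at the start of the path the molecules form one complex. Behind the coordinates and energies stands the neural network potential OrbMol v2. The potential mimics ωB97M-V/def2-TZVPD. Geometries and energies both include a correction from a small network taught on similar steps at the potential's target DFT level. The computation gives a 16.3 kcal/mol barrier. The blind forecast of 16.0 kcal/mol for the barrier turned out 0.3 kcal/mol too low. The barrier counts from one conformer and arrangement of the partners, and a lower one may exist.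

B: Where does the step come out?

A: The step as a whole comes with a -20.9 kcal/mol reaction energy from one end of the path to the other, the products staying together as one complex. The drawing leaves out a hydrogen bond from a hydrogen on nitrogen of the aryl cyclohexyl thiourea to a carbonyl oxygen, present at all three points. The carbonyl group on the alkene lies under the diene (endo), and the other approach is not told here.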